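Take the step `CC(C)C[C:7]1=[CH:2][CH:1]=[CH:3][C@@H:4]1[SiH3:5]>>CC(C)C[C@@:7]1([SiH3:5])[CH:2]=[CH:1][CH:3]=[CH:4]1`: the bond Si5-C4 breaks and the new bond Si5-C7 forms. The ring has five carbons in both structures. The silyl group leaves C4, the ring carbon that also carries a hydrogen, and lands on its neighbour C7, the carbon with the isobutyl group. The double bonds move round as well: C4-C3 rises to a double bond, C2-C1 rises to a double bond, C7-C2 drops to a single bond and C1-C3 drops to a single bond.

As drawn, from left to right, this step is a [1,5]-sigmatropic shift of a silyl group around a cyclopentadiene ring.

For a chemist planning around this compound, the open questions are plain. How high is the barrier? Does that number move when it is quoted as another kind of energy? From where is it counted? And where does the step end up?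

Start with the convention: energies are given in electronic energy at ωB97M-V/def2-TZVP//B3LYP-D3(BJ)/def2-SVP in the gas phase and a barrier is counted from the reactant at its lowest located minimum, unless something else is named. In the calculation, the silyl group has to get over a barrier of 13.6 kcal/mol above the reactant at its lowest located minimum, in electronic energy at ωB97M-V/def2-TZVP//B3LYP-D3(BJ)/def2-SVP in the gas phase.

Zero-point energy is the vibrational energy that a molecule holds even in its lowest state. With that term included, the calculation has a barrier of 13.5 kcal/mol above the reactant at its lowest located minimum, in electronic energy with zero-point energy at ωB97M-V/def2-TZVP//B3LYP-D3(BJ)/def2-SVP in the gas phase. At B3LYP-D3(BJ)/def2-SVP in the gas phase, electronic energy with zero-point energy in place of electronic energy moves the barrier, counted from the reactant at its lowest located minimum, by 0.1 kcal/mol: the two values count as about the same.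

Enthalpy is the next stop, with a barrier of 13.0 kcal/mol above the reactant at its lowest located minimum, in enthalpy at ωB97M-V/def2-TZVP//B3LYP-D3(BJ)/def2-SVP in the gas phase. Going on to free energy, the silyl move faces a barrier of 14.3 kcal/mol above the reactant at its lowest located minimum, in free energy (harmonic, 1 atm) at ωB97M-V/def2-TZVP//B3LYP-D3(BJ)/def2-SVP in the gas phase. At B3LYP-D3(BJ)/def2-SVP in the gas phase, free energy (harmonic, 1 atm) in place of electronic energy moves the barrier, counted from the reactant at its lowest located minimum, by 0.7 kcal/mol: the two values count as about the same.

Changing the treatment of the low modes brings a barrier of 14.1 kcal/mol above the reactant at its lowest located minimum, in free energy (low modes after Grimme, 1 atm) at ωB97M-V/def2-TZVP//B3LYP-D3(BJ)/def2-SVP in the gas phase. Changing the standard state as well brings a barrier of 14.1 kcal/mol above the reactant at its lowest located minimum, in free energy (low modes after Grimme, 1 M) at ωB97M-V/def2-TZVP//B3LYP-D3(BJ)/def2-SVP in the gas phase. The harmonic count at that standard state stands at a barrier of 14.3 kcal/mol above the reactant at its lowest located minimum, in free energy (harmonic, 1 M) at ωB97M-V/def2-TZVP//B3LYP-D3(BJ)/def2-SVP in the gas phase.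

This is one molecule rearranging, so no partners have to be brought together. The count can also start from the minimum on the path itself, which gives a barrier of 13.6 kcal/mol above the minimum at the reactant end of the path, in electronic energy at ωB97M-V/def2-TZVP//B3LYP-D3(BJ)/def2-SVP in the gas phase.

Now the end of the step. The step has a reaction energy that comes to 3.5 kcal/mol between the minima at the two ends of the path, in electronic energy at ωB97M-V/def2-TZVP//B3LYP-D3(BJ)/def2-SVP in the gas phase. The path shows a reaction energy that comes to 4.0 kcal/mol between the minima at the two ends of the path, in electronic energy at B3LYP-D3(BJ)/def2-SVP in the gas phase.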